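`CO/[CH:9]=[CH:8]/COC/[CH:7]=[C:5](\C(F)(F)F)[CH:3]=[CH2:4]`

A methoxy group sits on C9 and a trifluoromethyl group on C5 in the step `CO/[CH:9]=[CH:8]/COC/[CH:7]=[C:5](\C(F)(F)F)[CH:3]=[CH2:4]>>CO[C@H:9]1[CH2:4][CH:3]=[C:5](C(F)(F)F)[C@H:7]2COC[C@@H:8]21`. The step drawn here, read from left to right, is an intramolecular Diels-Alder reaction.

The reactant is an open-chain ether whose oxygen links two methylene groups. One of these methylene groups is attached to C7, at the end of a conjugated diene that runs through C4, C3, C5 and C7, with double bonds at C4-C3 and C5-C7. The other is attached to C8, and the second arm of the ether carries the double bond C9-C8, an enol ether unit through the methoxy oxygen on C9. C4 is an unsubstituted methylene end. The trifluoromethyl group is attached to an inner carbon of the diene, directly next to C7. The product is a bicyclic ether in which a six-membered carbocycle and a five-membered oxygen ring share one bond. Two bonds form: C4-C9 and C7-C8. The six-membered ring consists of C9, C4, C3, C5, C7 and C8, and C7-C8 is the shared bond, closing the five-membered ring through the ether oxygen and its two methylene groups. C3-C5 rises to a double bond, which now bears the trifluoromethyl group at C5. C4-C3, C5-C7 and C9-C8 each drops to a single bond. C7, C8 and C9 are stereocentres in the product as drawn, and the methoxy group stands on C9, adjacent to the ring fusion carbon C8.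

In this class one molecule becomes another; a single level serves throughout, B3LYP-D3(BJ)/def2-SVP in the gas phase, for geometries and harmonic frequencies too; a reaction energy here is the product side's energy less the reactant side's, taken between the reactant and the product, each at its lowest located minimum. For this step the calculation gives a reaction energy of -34.4 kcal/mol in electronic energy and of -31.2 kcal/mol with zero-point energy: its correction is +3.2 kcal/mol. Every vibration keeps some energy even at absolute zero, its zero-point energy; the number of molecules stays the same, so no free motion is traded for vibration: the correction comes from vibrations that have grown stiffer or softer. Taking every class together, over 14,077 computed steps in which one molecule becomes another, none larger than 26 non-hydrogen atoms, the median correction is 0.0 kcal/mol, four in five from -0.9 kcal/mol to +1.8 kcal/mol; for any such step of a class not counted here the electronic reaction energy stands as the estimate; margin 1.8 kcal/mol. In this class by itself 360 steps are counted: a median correction of +4.1 kcal/mol, with four in five from +3.6 kcal/mol to +4.6 kcal/mol; this step lies under that range. The class's rule gives a further step's reaction energy with zero-point energy as its electronic reaction energy plus 4.1 kcal/mol, give or take 0.5 kcal/mol, that range's farthest reach from its median; neither margin says how accurate a reaction energy is at this level: each measures the spread of the correction. Here the rule by the count of molecules leaves -34.4 kcal/mol as it stands, and the calculation gives -31.2 kcal/mol: a gap of 3.2 kcal/mol, outside that rule's margin of 1.8 kcal/mol. Worked with the class's median, -34.4 kcal/mol plus 4.1 kcal/mol comes to -30.3 kcal/mol, 0.9 kcal/mol from the computed -31.2 kcal/mol, outside the class's margin of 0.5 kcal/mol; the nearer estimate is the class's.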